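The forecaster thought first of a closure across a five-membered ring. The starting material is `Cc1cnoc1N`, and the labelled reaction reads `C[c:4]1[cH:3][n:2]o[c:6]1N>>C[C:4]1=[CH:3][N:2]2O[C@:6]21N`. N2 and C6 stand across the ring from one another, C6 carries the amino group and is joined to the ring oxygen, and C4 carries the methyl group. C6-N2 forms, nothing breaks as drawn, and the product `C[C:4]1=[CH:3][N:2]2O[C@@:6]12N` holds a four-membered ring fused to a three-membered ring of N2, oxygen and C6.

How high should the barrier be? The forecaster reasoned that the delocalized ring would be destroyed and that two small rings would be built at once. It reasoned that C6 would have to go from trigonal to tetrahedral, and that N2 would be pressed into a bridgehead position. The forecaster concluded that the product should lie well above the reactant and that the barrier should be very large. The forecaster judged the amino group and the methyl group to count for little in this.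

Where on the path should the transition state lie? The forecaster argued that a step so costly in energy should have a transition state like the product. It expected the new bond to be a good way toward its final length there, so it guessed a late transition state with a correspondingly short forming bond.

What does the geometry show? The calculation gives a C6-N2 distance of 1.82 Å at the transition state, against a C6-N2 distance of 1.47 Å at the product end of the path. At the saddle point C6 and N2 form a ring of three atoms with the spectator oxygen, while the reacting atoms N2, C3, C4 and C6 form the four-membered ring, and the path runs in one stage.

How far has the bonding changed? For what comes next, bond orders are Wiberg bond orders in the IAO basis and charges are IAO charges, at B3LYP-D3(BJ)/def2-SVP. The calculation gives a C6-N2 bond order of 0.42 at the transition state, and C6-N2 has made 40% of its change in bond order. Around the ring it finds a C6-C4 bond order of 0.93, a C4-C3 bond order of 1.72 and a C3-N2 bond order of 1.14.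

How is the charge spread over the two atoms that join? The calculation puts a charge of 0.30 e on C6 at the reactant end of the path and a charge of -0.16 e on N2. At the saddle point it finds a charge of 0.46 e on C6 at the transition state and a charge of -0.31 e on N2.

What does the step cost? Here energies are given in electronic energy at M06-2X/def2-TZVP//B3LYP-D3(BJ)/def2-SVP in the gas phase, unless something else is named, and a barrier is counted from the minimum at the reactant end of the path. The calculation gives a barrier of 79.5 kcal/mol in electronic energy above the minimum at the reactant end of the path at M06-2X/def2-TZVP//B3LYP-D3(BJ)/def2-SVP in the gas phase. For the whole step it gives a reaction energy of 66.2 kcal/mol in electronic energy between the minima at the two ends of the path at M06-2X/def2-TZVP//B3LYP-D3(BJ)/def2-SVP in the gas phase.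

What became of the three guesses? On the length of the forming bond, the blind forecast of 1.75 Å for C6-N2 at the transition state came out 0.07 Å too short, which counts as a hit. On the place of the saddle point along the path, the blind forecast that the transition state would be late does not hold: the transition state is central. On the energy, the blind forecast of 58.0 kcal/mol for the barrier in electronic energy above the minimum at the reactant end of the path at M06-2X/def2-TZVP//B3LYP-D3(BJ)/def2-SVP in the gas phase came out 21.5 kcal/mol too low.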